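`C/[CH:5]=[CH:9]/[CH2:1][CH2:8]/[CH:3]=[CH:7]/C(N)=O>>C[C@@H:5]([CH:9]=[CH2:1])[C@@H:7](C(N)=O)[CH:3]=[CH2:8]`

`C/[CH:5]=[CH:9]/[CH2:1][CH2:8]/[CH:3]=[CH:7]/OC(F)(F)F>>C[C@@H:5]([CH:9]=[CH2:1])[C@@H:7](OC(F)(F)F)[CH:3]=[CH2:8]`

The two reactions drawn here belong to one class: read from left to right, each is a Cope rearrangement.

One group differs between the two drawings: C7 carries a carbamoyl group in the carbamoyl member and a trifluoromethoxy group in the trifluoromethoxy member. Everything else is identical. The carbamoyl group is attached to C7 through its carbonyl carbon, the trifluoromethoxy group through its oxygen. Each reactant is an open-chain diene: double bonds C5-C9 and C3-C7, linked through the two methylene carbons C1 and C8. The reacting stretch runs C5, C9, C1, C8, C3, C7, and a methyl group sits on C5 at one end of it. For both members, C5-C7 forms, joining the two ends of that stretch, and C1-C8 breaks, cutting the chain between the methylene carbons. C5-C9 drops to a single bond, and C3-C7 drops to a single bond. C9-C1 rises to a double bond, and C8-C3 rises to a double bond. The changed group sits directly on a reacting atom: C7 is one end of the new bond. In each product, C5 holds the methyl group and a vinyl group made of C9 and C1, while C7 holds the changed group and a vinyl group made of C3 and C8.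

The two barriers have the same kind of zero: the reactant at its lowest located minimum; every barrier below is an electronic energy in the gas phase; no lower barrier is named where the two lie within 1.0 kcal/mol; the energies at both levels rest on the geometries optimised at B3LYP-D3(BJ)/def2-SVP.

For the carbamoyl member the barrier at B3LYP-D3(BJ)/def2-SVP is 32.1 kcal/mol, for the trifluoromethoxy member it is 34.1 kcal/mol: the two lie 2.0 kcal/mol apart, and the carbamoyl member has the lower barrier.

At ωB97M-V/def2-TZVP the barrier is 38.4 kcal/mol for the carbamoyl member and 39.9 kcal/mol for the trifluoromethoxy member; the gap is 1.5 kcal/mol, and the lower barrier is the carbamoyl member's.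

The barriers move by +6.3 kcal/mol for the carbamoyl member and by +5.8 kcal/mol for the trifluoromethoxy member between B3LYP-D3(BJ)/def2-SVP and ωB97M-V/def2-TZVP; the gap between the two, counted as the trifluoromethoxy member's barrier less the carbamoyl member's, changes from +2.0 kcal/mol to +1.5 kcal/mol, by 0.5 kcal/mol.

With 254 pairs of 197 reactions of this class counted, the median size of a barrier's move is 7.7 kcal/mol, that of a gap's move 0.7 kcal/mol; 1.3 kcal/mol or less is the move of eight gaps in ten; of the 154 pairs whose gap is called at B3LYP-D3(BJ)/def2-SVP, the order at ωB97M-V/def2-TZVP is the same in 130, the reverse in none and too close to call in 24; this pair is among those counted.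

For a further pair of this class, the estimate of the gap at ωB97M-V/def2-TZVP is the gap at B3LYP-D3(BJ)/def2-SVP, to within 1.3 kcal/mol in eight cases of ten; the barriers themselves move at least twice as far: 7.7 kcal/mol in the median against 0.7 kcal/mol; how true either level is lies outside these numbers.

This pair's own move of the gap, 0.5 kcal/mol, lies within the 1.3 kcal/mol that covers eight cases of ten; the order of the two holds, with the carbamoyl member the lower at B3LYP-D3(BJ)/def2-SVP as at ωB97M-V/def2-TZVP.

How often such an estimate holds was counted on some computed cases of the class; for further cases it may hold less often.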